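The bonds at stake in `[C-:8]#[O+:2].C[N:3](C)[C:9]#N>>C[N:3](C)[C:8](=[O:2])[C:9]#N` are C8-C9 and N3-C8, which form, and N3-C9, which breaks. Partner A is `[C-:8]#[O+:2]`, which bears O2 and C8, and partner B is `C[N:3](C)[C:9]#N`, which bears N3 and C9. N3 carries two methyl groups, C9 is the carbon of the cyano group, and O2 stays on C8 on both sides of the equation. In the product C8 stands between N3 and C9, which are no longer bonded to each other, so one carbon atom has entered an existing bond. The drawing leaves several matters open. Where do N3, C8 and C9 stand relative to one another at the saddle point? Does charge pass between the partners, and in which direction? What does the bending of each partner cost?

At the transition state N3, C8 and C9 form a ring of three atoms, with C8-O2 outside it. The optimised structure has C8-C9 at 1.44 Å and N3-C8 at 1.86 Å and N3-C9 at 1.58 Å at the transition state. The ends of the path offer the comparison: N3-C9 at 1.34 Å at the reactant end of the path, then C8-C9 at 1.48 Å at the product end of the path and N3-C8 at 1.36 Å.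

By bond order is meant the Wiberg bond order in the IAO basis, by charge the IAO charge, at B3LYP-D3(BJ)/def2-SVP. How far has each bond come on that measure? C8-C9 stands at 105% of its change in bond order at the transition state, N3-C8 stands at 39% of its change in bond order, and N3-C9 stands at 44% of its change in bond order. Read pairwise, C8-C9 is further along than N3-C8 at the transition state, and at the transition state, N3-C9 is less advanced than C8-C9. The drawn structures show C8-O2 as a triple bond in partner A and a double bond in the product. That bond has a C8-O2 bond order of 2.12 at the transition state. On average the three forming and breaking bonds stand at 62% of their change in bond order, and the saddle point is late.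

Turning to charge, partner A has given up 0.21 e of charge at the transition state, and partner B has taken up 0.21 e of charge at the transition state. C8, the atom at which both new bonds meet, carries 0.16 e on C8 at the reactant end of the path and 0.43 e on C8 at the transition state.

How high does the saddle point lie? Unless something else is named, an energy here is an electronic energy at ωB97M-V/def2-TZVP on geometries from B3LYP-D3(BJ)/def2-SVP in the gas phase, and a barrier is counted from the separated molecules. The calculation gives a barrier of 65.3 kcal/mol in electronic energy above the separated molecules at ωB97M-V/def2-TZVP//B3LYP-D3(BJ)/def2-SVP in the gas phase. And the bending of each partner? Split partner by partner, the 1.0 kcal/mol of electronic energy to distort partner A, the 40.1 kcal/mol of electronic energy to distort partner B and the electronic interaction energy of 15.1 kcal/mol between them add up to the barrier of 56.2 kcal/mol in electronic energy above the separated molecules at B3LYP-D3(BJ)/def2-SVP in the gas phase.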